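Start with what sits on the reacting atoms. In `C[C:9](=[O:7])[CH:10]=[C:4]=[O:6]`, C9 carries a methyl group and the carbonyl oxygen O7, and C10 links C9 to C4, the central ketene carbon, which bears O6. In `[CH:2]#[C:8]c1ccc(Cl)cc1`, C8 carries the chlorinated aryl ring, and C2 is the terminal alkyne carbon with its hydrogen. Here is the whole step as drawn: `C[C:9](=[O:7])[CH:10]=[C:4]=[O:6].Clc1ccc([C:8]#[CH:2])cc1>>C[c:9]1[o:7][cH:2][c:8](-c2ccc(Cl)cc2)[c:4](=[O:6])[cH:10]1`. As drawn, from left to right, this step is a [4+2] cycloaddition of an alpha-oxoketene with an alkyne to a 4H-pyran-4-one. Two bonds form, O7-C2 and C4-C8.

What would you predict from these structures alone? The forecaster reasoned that C4 would be strongly electrophilic. It expected the aryl-bearing C8 to push electron density toward C4. The forecaster thought O7 would be a weak nucleophile and C2 would get no help from any stabilizing group. The forecaster concluded that C4-C8 would run well ahead of O7-C2 and that the path would run in two stages. The forecaster judged that a poor alkyne partner and a highly activated ketene would offset each other in the barrier. It concluded that the transition state should be central, with the carbon-carbon bond largely made and the carbon-oxygen bond largely unmade.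

Now you follow the path. Unless something else is named, an energy here is an electronic energy at B3LYP-D3(BJ)/def2-SVP in the gas phase, and a barrier is counted from the complex of the two partners. Bond orders are Wiberg bond orders in the IAO basis. The atoms to watch are O7 and C2 on one side, C4 and C8 on the other. 26% into the stretch of the path in which the bonds change, the electronic energy at B3LYP-D3(BJ)/def2-SVP in the gas phase stands at 22.2 kcal/mol above the complex of the two partners; O7-C2 is 2.14 Å long (bond order 0.18), C4-C8 is 2.32 Å long (0.17).

Where does the transition state lie? The transition state lies at 35% of the stretch of the path in which the bonds change. The blind forecast that the transition state would be central does not hold: judged by how far the bond changes have come at the transition state, 24% on average (under 40% early, over 60% late), the transition state is early; the per cent of the stretch says where it lies on the way, which is another measure.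

How high is that saddle point? The calculation gives a barrier in electronic energy above the complex of the two partners at ωB97M-V/def2-TZVP//B3LYP-D3(BJ)/def2-SVP in the gas phase that comes to 28.9 kcal/mol. The path's own profile has a barrier in electronic energy above the complex of the two partners at B3LYP-D3(BJ)/def2-SVP in the gas phase that comes to 23.2 kcal/mol. The blind forecast of 24.0 kcal/mol for the barrier in electronic energy above the complex of the two partners at B3LYP-D3(BJ)/def2-SVP in the gas phase came out 0.8 kcal/mol too high, which counts as a hit.

And the two new bonds, do they change together or one after the other? At the transition state, C4-C8 and O7-C2 are about equally far along. C4-C8 thus falls short of the forecast, which had it largely made there and well ahead of O7-C2. For each bond's own progress, C4-C8 is half changed at 53% of the stretch of the path in which the bonds change, and O7-C2 is half changed at 54% of that stretch. For the sequence of the two, the blind forecast that C4-C8 would change before O7-C2 along the path stays open: the calculation does not settle it. The forecast that the path would run in two stages does not hold: the path has a single stage.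

Now look at O7-C2 and C4-C8 once more, at the far side of the stretch. 97% into the stretch of the path in which the bonds change, the electronic energy at B3LYP-D3(BJ)/def2-SVP in the gas phase stands at 32.4 kcal/mol below the complex of the two partners; O7-C2 is 1.44 Å long (bond order 1.02), C4-C8 is 1.55 Å long (0.96). The point at 97% of that stretch is not the path's end: its energy stands 23.6 kcal/mol above the minimum at the product end of the path. For the whole step, the calculation finds a reaction energy of -56.0 kcal/mol in electronic energy between the minima at the two ends of the path at B3LYP-D3(BJ)/def2-SVP in the gas phase.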